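`COC(=O)[C:8]1=[C:4](C(F)(F)F)[CH2:9][S:6](=O)(=O)[CH2:3]1>>COC(=O)[C:8]([C:4](C(F)(F)F)=[CH2:9])=[CH2:3].O=[S:6]=O`

`COc1ccc([C:8]2=[C:4](C(F)(F)F)[CH2:9][S:6](=O)(=O)[CH2:3]2)cc1>>COc1ccc([C:8]([C:4](C(F)(F)F)=[CH2:9])=[CH2:3])cc1.O=[S:6]=O`

One class holds both reactions shown: taken from left to right as drawn, either one is a cheletropic loss of sulfur dioxide from a 3-sulfolene to a diene.

Both the methoxycarbonyl member and the 4-methoxyphenyl member share one reacting core. The left-hand side of each holds a single molecule, built on a five-membered ring of C8, C4, C9, S6 and C3. In this ring S6 carries two oxygen atoms, C9 and C3 are methylene carbons, and C4 and C8 are joined by a double bond. C4 carries a trifluoromethyl group. The right-hand side of each holds two molecules: sulfur dioxide, made up of S6 and its two oxygen atoms, and an open-chain diene with C9, C4, C8 and C3 in a row. Two bonds break, C9-S6 and C3-S6, and the ring is gone on the right-hand side. Among the carbons, C9-C4 rises to a double bond, C8-C3 rises to a double bond, and C4-C8 drops to a single bond. The one changed group stands on C8. In the methoxycarbonyl member it is the methoxycarbonyl group, attached through its carbonyl carbon; in the 4-methoxyphenyl member it is the 4-methoxyphenyl group, attached through the ring carbon para to the methoxy group. C8 is thus itself an atom whose bonds change, and it is next to C3, one of the two carbons bonded to S6. On the right-hand side the group stands on C8 as an inner carbon of the diene.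

Right-hand side less left-hand side, taken between the separate, relaxed molecules of the two sides: that is either member's reaction energy; the same structures, optimised at B3LYP-D3(BJ)/def2-SVP, are used for both kinds of energy, and the harmonic frequencies come from that level; only the kind of energy changes; level and medium stay B3LYP-D3(BJ)/def2-SVP and the gas phase; two reaction energies within 1.0 kcal/mol of each other are too close to call; otherwise the more negative one is named as the lower; in the zero-point-corrected energy each molecule's electronic energy is raised by the zero-point energy of its harmonic vibrations.

The methoxycarbonyl member's reaction energy in electronic energy amounts to 6.3 kcal/mol, the 4-methoxyphenyl member's to 9.0 kcal/mol; the two differ by 2.7 kcal/mol, with the methoxycarbonyl member the lower.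

The methoxycarbonyl member has a reaction energy of 2.9 kcal/mol in the zero-point-corrected energy, the 4-methoxyphenyl member one of 5.7 kcal/mol; the two differ by 2.8 kcal/mol, with the methoxycarbonyl member the lower.

The difference, the 4-methoxyphenyl member's reaction energy less the methoxycarbonyl member's, is itself a reaction energy: that of a formal exchange, the 4-methoxyphenyl member's reaction run forwards and the methoxycarbonyl member's run backwards.

From electronic energy to the zero-point-corrected energy, -3.4 kcal/mol is the shift of the methoxycarbonyl member's reaction energy and -3.3 kcal/mol that of the 4-methoxyphenyl member's; the difference reads +2.7 kcal/mol in electronic energy and +2.8 kcal/mol in the zero-point-corrected energy and so changes by 0.1 kcal/mol.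

Within the class (365 counted pairs from 285 reactions), the median sizes are 3.4 kcal/mol for the shift of a reaction energy and 0.1 kcal/mol for the change of a difference; in eight pairs out of ten the change stays at 0.3 kcal/mol or less; a lower member can be named in electronic energy in 269 pairs: in the zero-point-corrected energy the same member is lower in 264, the other in none, and the call is too close in 5; this pair was itself counted.

Looking ahead to the next pair of this class, carry the difference in electronic energy over unchanged; eight times out of ten the difference in the zero-point-corrected energy lies within 0.3 kcal/mol of that; of the 269 ranked pairs the ranking survives in 264; single reaction energies are shifted at least twice as much, 3.4 kcal/mol against 0.1 kcal/mol in the median; what is measured is the change of the kind of energy, not the error of the harmonic treatment.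

This pair: a change of 0.1 kcal/mol in the difference, within the 0.3 kcal/mol that covers eight pairs in ten; the ranking is the same both times: the methoxycarbonyl member lies lower in electronic energy and in the zero-point-corrected energy.

How often such an estimate holds was counted on some computed cases of the class; for further cases it may hold less often.

Oxidised sulfur needs a larger basis than def2-SVP. On the same geometries the more reliable ωB97M-V/def2-TZVP gives electronic reaction energies of +14.4 kcal/mol for the methoxycarbonyl member and +17.3 kcal/mol for the 4-methoxyphenyl member.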